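Here is the step: `CCOC(=O)[C:3]1([S@@:6](C)=[O:2])CC[CH2:1]1>>CCOC(=O)[C:3]1=[CH:1]CC1.C[S:6][OH:2]`. The forecaster pictured O2 reaching back over the ring to pluck H1 from C1 while C3-S6 let go. As drawn, from left to right, this step is a sulfoxide syn elimination.

I check the drawing before anything else. The ring holds four carbons. C3 carries the ester group and the sulfinyl sulfur S6. S6 carries a methyl group and O2. C1 is a ring neighbour of C3 and carries H1. Two further methylene groups complete the ring. On the product side the ring keeps its four carbons and its ester group. A small fragment leaves, with the former H1 on O2 and O2 on S6. I write down the changes one by one. H1-O2 forms. H1-C1 breaks. C3-S6 breaks. C1-C3 rises to a double bond. O2-S6 drops to a single bond.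

Geometry comes next. The forecaster reasoned that the hydrogen transfer would run ahead of the carbon-sulfur cleavage. It expected H1-O2 to be fairly short at the transition state. It expected C3-S6 to be stretched past its normal length and still unsevered. The forecaster pictured one bond partly formed and the other partly broken. It concluded that the transition state would sit midway along the path and be central.

Then the height of the pass. The forecaster reasoned that the ester group on C3 would help by conjugation with the developing unsaturation. It reasoned that a double bond forced into a four-membered ring would cost energy. It expected a further cost from the syn hydrogen on C1 eclipsing the sulfinyl group on a puckered ring. It concluded that the barrier would stand above that of a simple acyclic case.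

I go to the calculation now, one question at a time. What kind of point is the saddle? The optimised structure has a single imaginary frequency of 1014i cm-1. The path runs in one stage. What moves in that mode? H1-O2 makes up 54% of the stretching of the three forming and breaking bonds in the imaginary mode, and H1-C1 makes up 46% of the stretching of the three forming and breaking bonds in the imaginary mode. C3-S6 makes up 0% of the stretching of the three forming and breaking bonds in the imaginary mode.

How long is the bond that forms? The path closes with H1-O2 at 0.98 Å at the product end of the path. The saddle point has H1-O2 at 1.29 Å at the transition state. The forecast of 1.30 Å for H1-O2 turned out 0.01 Å too long, which counts as a hit.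

And the bond that the hydrogen leaves? Here the calculation has H1-C1 at 1.10 Å at the reactant end of the path and H1-C1 at 1.31 Å at the transition state.

Now the bond to sulfur. The computed path has C3-S6 at 1.89 Å at the reactant end of the path and C3-S6 at 2.55 Å at the transition state. The forecast of 2.30 Å for C3-S6 turned out 0.25 Å too short.

Lengths alone leave me short of a full account, so I take up the electrons. From here on, by bond order is meant the Wiberg bond order in the IAO basis, by charge the IAO charge, at B3LYP-D3(BJ)/def2-SVP. The saddle point carries an H1-O2 bond order of 0.40 at the transition state, an H1-C1 bond order of 0.48 and a C3-S6 bond order of 0.30. The ring bond between the two alkene carbons shows a C1-C3 bond order of 1.31. The bond order of H1-C1 at the transition state, 0.48, is larger than that of C3-S6, 0.30.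

The charges come next, each atom at both points. On sulfur I find S6 with a charge of 1.04 e at the reactant end of the path and S6 with a charge of 0.62 e at the transition state. On the oxygen I find O2 with a charge of -0.86 e at the reactant end of the path and O2 with a charge of -0.67 e at the transition state. For the hydrogen I have H1 with a charge of 0.14 e at the reactant end of the path and H1 with a charge of 0.23 e at the transition state. The two ring carbons remain. I note C3 with a charge of -0.15 e at the reactant end of the path and C3 with a charge of -0.01 e at the transition state, then C1 with a charge of -0.24 e at the reactant end of the path and C1 with a charge of -0.26 e at the transition state.

How far has each bond come? H1-O2 has made 50% of its change in bond order, and H1-C1 has made 49% of its change in bond order. C3-S6 has made 62% of its change in bond order. By this measure, the forecast that the hydrogen transfer would run ahead of the carbon-sulfur cleavage does not hold. On average the three forming and breaking bonds stand at 54% of their change in bond order. The structure also has a synchronicity of 0.92 at the transition state. At the transition state, H1-O2 and H1-C1 are about equally far along. Now the position on the path. The blind forecast that the transition state would be central holds: the transition state is central.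

The last question is the height. Unless something else is named, barriers are counted from the reactant at its lowest located minimum and given in electronic energy with zero-point energy, in the gas phase, at ωB97M-V/def2-TZVP//B3LYP-D3(BJ)/def2-SVP. The overall step comes with a reaction energy that comes to 20.5 kcal/mol in electronic energy with zero-point energy between the separate, relaxed molecules of the two sides at ωB97M-V/def2-TZVP//B3LYP-D3(BJ)/def2-SVP in the gas phase. For the climb to the saddle point, the barrier in electronic energy with zero-point energy above the reactant at its lowest located minimum in the gas phase, always with the saddle point and the minima on both sides as optimised at B3LYP-D3(BJ)/def2-SVP, comes to 20.9 kcal/mol at B3LYP-D3(BJ)/def2-SVP, 23.5 kcal/mol at B3LYP/6-31G(d), 23.3 kcal/mol at PBE0-D3(BJ)/def2-SVP, 26.6 kcal/mol at ωB97X-D/def2-SVP and 34.9 kcal/mol at ωB97M-V/def2-TZVP. The blind forecast of 28.0 kcal/mol for the barrier in electronic energy with zero-point energy above the reactant at its lowest located minimum at ωB97M-V/def2-TZVP//B3LYP-D3(BJ)/def2-SVP in the gas phase turned out 6.9 kcal/mol too low.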